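Cyanomethyl member: `C[CH2:5][OH:9].CC(C)(CC#N)[CH:6]=[O:7]>>C[CH:5]=[O:9].CC(C)(CC#N)[CH2:6][OH:7]`. Ethoxy member: `C[CH2:5][OH:9].CCOC(C)(C)[CH:6]=[O:7]>>C[CH:5]=[O:9].CCOC(C)(C)[CH2:6][OH:7]`. The two reactions shown share their class: either one, taken from left to right as drawn, is an uncatalysed transfer of two hydrogens from an alcohol to a carbonyl group.

One group is swapped between the two aldehydes: the cyanomethyl member has a cyanomethyl group where the ethoxy member has an ethoxy group. In each member the left-hand side holds ethanol and that aldehyde, whose formyl carbon is C6 and whose carbonyl oxygen is O7; in ethanol, C5 carries H5 and O9 carries H9. The right-hand side holds acetaldehyde and the primary alcohol made from the aldehyde. Same bond changes in both members. The right-hand side has H5-C6 and H9-O7, which are new; H5-C5 and O9-H9 are gone. C5-O9 rises to a double bond, and C6-O7 drops to a single bond. Now the swapped group. On the left-hand side it is attached to the quaternary carbon bonded to C6 in the aldehyde, and on the right-hand side to that same carbon in the alcohol. So on both sides one carbon lies between the group and C6, and the group stays in the molecule holding C6 and O7, apart from C5 and O9.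

The reaction energies compared are electronic ones, for the gas phase; the same structures, those optimised at B3LYP-D3(BJ)/def2-SVP, are used at both levels; right-hand side less left-hand side, taken between the separate, relaxed molecules of the two sides: that is either member's reaction energy; lower means further towards the negative; at 1.0 kcal/mol or less apart, two reaction energies are too close to call. The cyanomethyl member's reaction energy at B3LYP-D3(BJ)/def2-SVP amounts to -1.5 kcal/mol, the ethoxy member's to -4.0 kcal/mol, so that the ethoxy member lies 2.5 kcal/mol lower. At B3LYP-D3(BJ)/def2-TZVP the reaction energy of the cyanomethyl member is -1.1 kcal/mol and that of the ethoxy member -2.8 kcal/mol; the difference comes to 1.7 kcal/mol, and the lower value belongs to the ethoxy member. Run the ethoxy member's reaction forwards and the cyanomethyl member's backwards, on paper: the energy of that exchange is the ethoxy member's reaction energy less the cyanomethyl member's. As the level changes, the cyanomethyl member's reaction energy shifts by +0.4 kcal/mol, the ethoxy member's by +1.2 kcal/mol; that takes the difference from -2.5 kcal/mol to -1.7 kcal/mol: a change of 0.8 kcal/mol. The count for this class covers 249 pairs built from 225 reactions: signs aside, the median is 1.0 kcal/mol for a reaction energy's shift and 0.4 kcal/mol for a difference's change, and 0.8 kcal/mol bounds the change in eight pairs out of ten; for the 157 pairs that can be ranked at B3LYP-D3(BJ)/def2-SVP, the ranking at B3LYP-D3(BJ)/def2-TZVP is the same in 146, reversed in none and too close to call in 11; this pair was itself counted. If a further pair from the class is to be judged, estimate the difference at B3LYP-D3(BJ)/def2-TZVP by the one at B3LYP-D3(BJ)/def2-SVP; eight times out of ten the two lie within 0.8 kcal/mol; in 146 of the 157 ranked pairs the lower member stays the same; single reaction energies are shifted at least twice as much, 1.0 kcal/mol against 0.4 kcal/mol in the median; the 0.8 kcal/mol reflects how the differences scatter, not how accurate either level is. This pair: a change of 0.8 kcal/mol in the difference, within the 0.8 kcal/mol that covers eight pairs in ten; and the ethoxy member keeps the lower reaction energy from B3LYP-D3(BJ)/def2-SVP to B3LYP-D3(BJ)/def2-TZVP.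

How often such an estimate holds was counted on some computed cases of the class; for further cases it may hold less often.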